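`C[C:4]1(C)[C:3](C2OCCO2)=[CH:6][CH2:9][S:5]1(=O)=O`

Notes for later: one saddle point, several levels.

S5 carries two oxygens and is part of a five-membered ring with C4, C3, C6 and C9. Both of its ring neighbours are reacting atoms: C4 bears two methyl groups and C9 is a methylene. C3, beside C4, bears a dioxolane ring. C3 and C6 share the ring's double bond, and C6 has one hydrogen.

The step as drawn: `C[C:4]1(C)[C:3](C2OCCO2)=[CH:6][CH2:9][S:5]1(=O)=O>>C[C:4](C)=[C:3](C1OCCO1)[CH:6]=[CH2:9].O=[S:5]=O`

The step drawn here, read from left to right, is a cheletropic loss of sulfur dioxide from a 3-sulfolene to a diene.

Reading the two sides: C4-S5 breaks and C9-S5 breaks, and the sulfur leaves with both its oxygens. C4-C3 rises to a double bond, C6-C9 rises to a double bond, and C3-C6 drops to a single bond.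

The saddle point and the minima on both sides were optimised at B3LYP-D3(BJ)/def2-SVP in the gas phase; each other level is a single point on those structures. How high is the barrier at each level? What do the two sides of the step come to? How far does each barrier stand from the one at the geometry's own level?

One convention before any energy: the setting, unless another is named: electronic energy, B3LYP-D3(BJ)/def2-SVP, the gas phase, with a barrier measured from the reactant at its lowest located minimum. The optimising level itself has a barrier that comes to 22.5 kcal/mol in electronic energy above the reactant at its lowest located minimum at B3LYP-D3(BJ)/def2-SVP in the gas phase. The single points open with a barrier that comes to 25.9 kcal/mol in electronic energy above the reactant at its lowest located minimum at B3LYP/6-31G(d)//B3LYP-D3(BJ)/def2-SVP in the gas phase. The second single point brings a barrier that comes to 25.6 kcal/mol in electronic energy above the reactant at its lowest located minimum at B3LYP-D3(BJ)/6-31G(d)//B3LYP-D3(BJ)/def2-SVP in the gas phase. The third carries a barrier that comes to 37.7 kcal/mol in electronic energy above the reactant at its lowest located minimum at ωB97X-D/def2-TZVP//B3LYP-D3(BJ)/def2-SVP in the gas phase.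

Now the two ends of the step, the sulfolene against the diene and sulfur dioxide. The optimising level has a reaction energy that comes to 17.5 kcal/mol in electronic energy between the separate, relaxed molecules of the two sides at B3LYP-D3(BJ)/def2-SVP in the gas phase. The first single point brings a reaction energy that comes to 10.5 kcal/mol in electronic energy between the separate, relaxed molecules of the two sides at B3LYP/6-31G(d)//B3LYP-D3(BJ)/def2-SVP in the gas phase. The second carries a reaction energy that comes to 19.4 kcal/mol in electronic energy between the separate, relaxed molecules of the two sides at B3LYP-D3(BJ)/6-31G(d)//B3LYP-D3(BJ)/def2-SVP in the gas phase. The third comes with a reaction energy that comes to 22.9 kcal/mol in electronic energy between the separate, relaxed molecules of the two sides at ωB97X-D/def2-TZVP//B3LYP-D3(BJ)/def2-SVP in the gas phase.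

Back to the saddle point, for the shifts, with the levels in the same order. To start, set against B3LYP-D3(BJ)/def2-SVP, B3LYP/6-31G(d)//B3LYP-D3(BJ)/def2-SVP raises the barrier, counted from the reactant at its lowest located minimum, by 3.4 kcal/mol; both barriers are in electronic energy in the gas phase. Then, for the second single point, set against B3LYP-D3(BJ)/def2-SVP, B3LYP-D3(BJ)/6-31G(d)//B3LYP-D3(BJ)/def2-SVP raises the barrier, counted from the reactant at its lowest located minimum, by 3.1 kcal/mol; both barriers are in electronic energy in the gas phase. And for the third, set against B3LYP-D3(BJ)/def2-SVP, ωB97X-D/def2-TZVP//B3LYP-D3(BJ)/def2-SVP raises the barrier, counted from the reactant at its lowest located minimum, by 15.2 kcal/mol; both barriers are in electronic energy in the gas phase.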